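`N(C(=O)c1cc(c(c(c1)F)C)-c1c[cH:5][n:8]2[c:3](-[c:4]3[c:2](cnc[cH:7]3)Cl)[n:1]nc2c1)C1CC1` is case A. Starting at the methyl group, the walk crosses a benzene ring that also bears a fluorine and an amide whose nitrogen carries a cyclopropyl ring. It then enters a six-membered ring fused through N8 to a five-membered ring, and it ends at C3-C4, the bond from that five-membered ring to a pyridine ring bearing a chlorine. Of the four atoms beside the axis of case A, C2 bears a chlorine, C7 bears a hydrogen, N8 belongs to a fused ring and N1 is bare. The step, each time, is a biaryl-type turn through the plane. Going through the plane brings N8 of case A past C7 and N1 past C2. OrbMol v2 (a neural network potential) provided energies and coordinates.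

`c12nc[cH:10][c:15](-[c:14]3[cH:13]c(c(N(C)C)c[c:11]3Cl)F)[c:16]1[n:12]c(c(=O)n2[C@H](CC)C1CC1)C` is case B. Starting at the ethyl group, the walk passes a stereogenic carbon that also bears a cyclopropyl ring, then reaches the ring nitrogen of a six-membered lactam carrying a methyl group. That lactam is fused through C16 to a pyridine ring, and the walk reaches C15-C14, the bond to a benzene ring bearing a chlorine, a fluorine and a dimethylamino group. Around C15-C14 of case B, C10 bears a hydrogen, C16 belongs to a fused ring, C13 bears a hydrogen and C11 bears a chlorine. Going through the plane brings C16 of case B past C13 and C10 past C11.

`c1c(c(-c2[n+](c[cH:24][c:20]3[c:18]([cH:17]c(OC4CCNCC4)nc23)-[c:23]2[cH:22]ccc[c:19]2Cl)[O-])c(Cl)cc1)Cl` is case C. Starting at the piperidine ring, the walk crosses an ether oxygen onto a six-membered ring holding one nitrogen. This ring is fused through C20 to a pyridine ring whose nitrogen carries an oxygen and whose neighbouring carbon bears a dichlorophenyl group. Back on the first ring, C17 leads to C18, and C18-C23 is the bond to a chlorophenyl ring. Next to the axis of case C, C20 belongs to a fused ring, C17 bears a hydrogen, C19 bears a chlorine and C22 bears a hydrogen. In the flat form of case C C20 lines up with C22, and C17 with C19.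

Case A hangs its chlorinated ring on a five-membered ring, while cases B and C hang theirs on six-membered rings. The question now is this: how do the barriers of these molecules rank?

The geometry along each path comes first. At the start the twist of one ring against the other of case A is about 60°, at the transition state 0°, at the end about 55°. Where N8 of case A passes C7, the nearest approach is H5···H7 at 1.72 Å. The twist of one ring against the other of case B reads 0° at the transition state, against about 60° at the start and about 60° at the end. On the edge where C16 of case B faces C13, the closest contact at the saddle point is N12···H13 at 1.97 Å. At the start the twist about C18-C23 of case C is about 70°, at the saddle point 9°, at the end about 70°. At the transition state, where C20 of case C meets C22, H24···H22 is down to 1.64 Å.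

The energies come next. Barriers count from the first minimum, in gas-phase electronic energy. The computation returns a 7.0 kcal/mol barrier for case A and a 12.2 kcal/mol barrier for case B. The last profile has a saddle point 20.7 kcal/mol above the start for case C. Each barrier comes from one starting conformer only. The end of case A lies at 0.1 kcal/mol against the start, which counts as level. The potential approximates ωB97M-V in def2-TZVPD. The end of case B lies at 0.0 kcal/mol against the start, which counts as level. Each molecule has one computed saddle point here, and others may exist. The end minus the start of case C is 0.0 kcal/mol, too little to call one the lower. Ranked by rising barrier: case A, case B, case C. The answer to the question rests on the profiles set out above, taken side by side. These are different molecules, so a gap in barrier need not come from the axis alone.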